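`C[B:5](C)[CH2:8]/[CH:4]=[CH:7]\c1cccc([N+](=O)[O-])c1`

What sits on the reacting atoms as drawn? B5 carries two methyl groups and is bonded to the methylene carbon C8. C8 is joined to C4, and C4 is double-bonded to C7, which bears a benzene ring with a nitro group in the meta position. The reaction is `C[B:5](C)[CH2:8]/[CH:4]=[CH:7]\c1cccc([N+](=O)[O-])c1>>C[B:5](C)[C@@H:7](c1cccc([N+](=O)[O-])c1)[CH:4]=[CH2:8]`. The step drawn here, read from left to right, is a 1,3-borotropic shift of an allylboron compound. As drawn, B5-C8 breaks and B5-C7 forms, C4-C7 drops to a single bond and C8-C4 rises to a double bond.

What should that cost? The forecaster reasoned that no charges would separate as the empty p orbital on boron engaged the alkene. It argued that conjugation with the ring would be partly given up on the way to the saddle point. It also expected the nitro group to make the double bond a weaker donor toward boron, and both effects should raise the barrier. The forecaster judged that release of the cis arrangement and a ring able to carry negative character at C7 should pull the other way. The forecaster concluded that the upward effects should win on balance. For the product, the forecaster reasoned that an internal, aryl-conjugated double bond would give way to a terminal vinyl group and a primary carbon-boron bond to a secondary one. It expected both changes to cost energy, with partial compensation from the lost cis arrangement and the benzylic carbon-boron bond, and it expected the step to end uphill.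

Before any number, which energy is meant? Energies are given in electronic energy at ωB97M-V/def2-TZVP//B3LYP-D3(BJ)/def2-SVP in the gas phase, unless something else is named, and a barrier is counted from the minimum at the reactant end of the path. How high is the barrier, then? The calculation gives a barrier of 13.4 kcal/mol in electronic energy above the minimum at the reactant end of the path at ωB97M-V/def2-TZVP//B3LYP-D3(BJ)/def2-SVP in the gas phase. The blind forecast of 16.0 kcal/mol for the barrier in electronic energy above the minimum at the reactant end of the path at ωB97M-V/def2-TZVP//B3LYP-D3(BJ)/def2-SVP in the gas phase lies 2.6 kcal/mol over the calculated value.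

Does the bare electronic energy tell enough? Zero-point energy is the vibrational energy that a molecule keeps even at absolute zero. With that term included, the step has a barrier of 13.8 kcal/mol in electronic energy with zero-point energy above the minimum at the reactant end of the path at ωB97M-V/def2-TZVP//B3LYP-D3(BJ)/def2-SVP in the gas phase. What does enthalpy make of it? The step shows a barrier of 13.1 kcal/mol in enthalpy above the minimum at the reactant end of the path at ωB97M-V/def2-TZVP//B3LYP-D3(BJ)/def2-SVP in the gas phase. Free energy comes next, and the harmonic treatment brings a barrier of 15.7 kcal/mol in free energy (harmonic, 1 atm) above the minimum at the reactant end of the path at ωB97M-V/def2-TZVP//B3LYP-D3(BJ)/def2-SVP in the gas phase. Treating the low modes after Grimme yields a barrier of 14.9 kcal/mol in free energy (low modes after Grimme, 1 atm) above the minimum at the reactant end of the path at ωB97M-V/def2-TZVP//B3LYP-D3(BJ)/def2-SVP in the gas phase. Does the standard state move these? The harmonic treatment now stands at a barrier of 15.7 kcal/mol in free energy (harmonic, 1 M) above the minimum at the reactant end of the path at ωB97M-V/def2-TZVP//B3LYP-D3(BJ)/def2-SVP in the gas phase. The low-mode treatment comes to a barrier of 14.9 kcal/mol in free energy (low modes after Grimme, 1 M) above the minimum at the reactant end of the path at ωB97M-V/def2-TZVP//B3LYP-D3(BJ)/def2-SVP in the gas phase.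

Is the electronic barrier tied to one functional? On the geometries optimised at B3LYP-D3(BJ)/def2-SVP, the saddle point's and those of the minima on both sides, the barrier in electronic energy above the minimum at the reactant end of the path in the gas phase comes to 17.1 kcal/mol at B3LYP-D3(BJ)/def2-SVP, 12.2 kcal/mol at M06-2X/def2-TZVP, 12.3 kcal/mol at PBE0-D3(BJ)/def2-TZVP and 13.4 kcal/mol at ωB97M-V/def2-TZVP. How far do two of these sit from the level of the geometry? Set against B3LYP-D3(BJ)/def2-SVP, M06-2X/def2-TZVP//B3LYP-D3(BJ)/def2-SVP lowers the barrier, counted from the minimum at the reactant end of the path, by 4.9 kcal/mol, both in electronic energy in the gas phase. Set against B3LYP-D3(BJ)/def2-SVP, PBE0-D3(BJ)/def2-TZVP//B3LYP-D3(BJ)/def2-SVP lowers the barrier, counted from the minimum at the reactant end of the path, by 4.8 kcal/mol, both in electronic energy in the gas phase.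

Where does the step lead? The shift has a reaction energy in electronic energy between the minima at the two ends of the path at B3LYP-D3(BJ)/def2-SVP in the gas phase that comes to 5.6 kcal/mol. The same step has a reaction energy in electronic energy between the minima at the two ends of the path at ωB97M-V/def2-TZVP//B3LYP-D3(BJ)/def2-SVP in the gas phase that comes to 3.5 kcal/mol. The blind forecast of 5.0 kcal/mol for the reaction energy in electronic energy between the minima at the two ends of the path at ωB97M-V/def2-TZVP//B3LYP-D3(BJ)/def2-SVP in the gas phase lies 1.5 kcal/mol over the calculated value and counts as a hit.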